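The question is which bonds change between the labelled atoms in `[H]/N=[C:8](/C)[NH:5][CH2:2][O:1]C>>[NH:5]=[CH2:2].[H]/N=[C:8](/C)[O:1]C`, and how high the barrier of this step stands. As drawn, C8 carries a methyl group and an imine nitrogen with its hydrogen, C2 is a methylene carbon, N5 is an amine nitrogen with one hydrogen that links C8 to C2, and O1 carries a methyl group. The bonds that change in this step: a carbon-oxygen bond forms, a carbon-nitrogen bond breaks, a carbon-oxygen bond breaks and a carbon-nitrogen single bond becomes a double bond; the members of its class, steps that start from one molecule, drawn from two public data sets and recomputed here, share this pattern. Of a structure only the changing bonds, and which of them have an atom in common, decide on membership; 10 non-hydrogen atoms is the largest member's size. The single reactant is an acetamidine whose N5 bears a methoxymethyl group, and its reacting atoms form an open chain that runs from C8 through N5 and C2 to O1. It gives two products, methanimine and methyl acetimidate. All three species are drawn neutral, and none of them contains a ring. O1 changes its partner: C2-O1 breaks and C8-O1 forms. N5 parts from the amidine carbon as N5-C8 breaks, and C2-N5 rises to a double bond. At the saddle point, C8, N5, C2 and O1 form a ring of four atoms. In methanimine, C2 now bears two hydrogens and N5 one, across their new double bond. In methyl acetimidate, C8 now bears the methoxy group beside its methyl group and imine nitrogen. The two barriers told here count from the minimum at the reactant end of the path; in this class one molecule passes through the saddle point; all at B3LYP-D3(BJ)/def2-SVP, geometries and harmonic frequencies too, as an ideal gas at 298.15 K and 1 atm. A free energy of activation holds more than the electronic barrier: the changes in zero-point energy and thermal enthalpy, and the entropy change times minus the temperature. In electronic energy the barrier is 72.0 kcal/mol, in free energy 68.7 kcal/mol: this step's correction comes to -3.3 kcal/mol. The class is counted over 134 steps: their median correction is -2.9 kcal/mol, and four in five of them fall between -4.4 kcal/mol and -1.5 kcal/mol; the step told here lies inside that range. The rule to carry over: electronic barrier less 2.9 kcal/mol gives the barrier in free energy, within 1.5 kcal/mol for at least four in five counted steps. Applied here the rule yields 69.1 kcal/mol, the calculation 68.7 kcal/mol; that leaves 0.4 kcal/mol, which is inside the margin.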